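Trust nothing yet: start at the reactant end of the path, with the two molecules and the bonds each one holds as drawn. One is `C[N-:9][N+:5]#[C:7]c1cccc(C#N)c1`, the other `C[N:6]=[CH2:1]`. N9 bears a methyl group and a negative formal charge. N5 bears a positive formal charge and a triple bond to C7. C7 holds the benzene ring with its cyano group. N6 bears a methyl group and a double bond to the methylene end C1. The step as a whole is drawn like this: `C[N-:9][N+:5]#[C:7]c1cccc(C#N)c1.C[N:6]=[CH2:1]>>C[N:9]1[N:5]=[C:7](c2cccc(C#N)c2)[N:6](C)[CH2:1]1`.

The step drawn here, read from left to right, is a 1,3-dipolar cycloaddition of a nitrile imine to an imine.

Read the right side against the left. Two bonds form, C7-N6 and N9-C1. N6-C1 drops to a single bond, and C7-N5 is drawn triple on the left and double on the right. N5 stays bonded to N9 and to C7 on both sides. N9, N5, C7, N6 and C1 make up a ring of five atoms on the right, and the formal charges are gone. The cyano group is drawn alike on both sides.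

By bond order is meant the Wiberg bond order in the IAO basis. Energies are given in electronic energy at B3LYP-D3(BJ)/def2-SVP in the gas phase and a barrier is counted from the complex of the two partners, unless something else is named.

Take the pairs that must join, C7 with N6 and N9 with C1. How far apart do they stand at the start of the stretch? The point at 1% of the stretch of the path in which the bonds change has an electronic energy at B3LYP-D3(BJ)/def2-SVP in the gas phase of 3.4 kcal/mol above the complex of the two partners, with 2.53 Å for C7-N6 (bond order 0.06), 2.73 Å for N9-C1 (0.06).

Where does the transition state lie? The transition state is reached at 22% of the stretch of the path in which the bonds change. How far have the two forming bonds changed at that point? At the transition state the two forming bonds stand, on average, at 19% of their change in bond order; under 40% counts as early and over 60% as late, so it is early; the per cent of the stretch measures something else, the place on the way. And how high is it? The climb comes out as a barrier that comes to 6.1 kcal/mol above the complex of the two partners, in electronic energy at B3LYP-D3(BJ)/def2-SVP in the gas phase. Beside it stands a barrier that comes to 8.0 kcal/mol above the complex of the two partners, in electronic energy at ωB97M-V/def2-TZVP//B3LYP-D3(BJ)/def2-SVP in the gas phase.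

Do C7-N6 and N9-C1 change together, or one after the other? Along the path C7-N6 changes before N9-C1. At which points of the stretch is each of them half changed? C7-N6 is half changed at 34% of the stretch of the path in which the bonds change, and N9-C1 is half changed at 67% of that stretch. The path runs in two stages through a single transition state, with no minimum between them.

Back to C7-N6 and N9-C1 themselves: what do their lengths and bond orders show further along? The point at 49% of the stretch of the path in which the bonds change has an electronic energy at B3LYP-D3(BJ)/def2-SVP in the gas phase of 11.9 kcal/mol below the complex of the two partners, with 1.55 Å for C7-N6 (bond order 0.91), 2.31 Å for N9-C1 (0.37). The point at 49% of that stretch is not the path's end: its energy stands 42.5 kcal/mol above the minimum at the product end of the path. The calculation gives a reaction energy of -54.4 kcal/mol between the minima at the two ends of the path, in electronic energy at B3LYP-D3(BJ)/def2-SVP in the gas phase.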